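How high is the barrier of `O=[C:2]=[CH:8]F.COC[CH:1]=[O:9]>>COC[C@H:1]1[C@@H:8](F)[C:2](=O)[O:9]1`, and how does that number depend on the kind of energy and on the starting point of the count?

In `O=[C:2]=[CH:8]F` the fluorine sits on C8, and C8 is doubly bonded to C2, which also carries a doubly bonded oxygen. In `COC[CH:1]=[O:9]` C1 is the aldehyde carbon, doubly bonded to O9, and a methoxymethyl group sits on it. Two bonds form, C8-C1 and C2-O9. C8-C2 drops to a single bond, and C1-O9 drops to a single bond. The product `COC[C@@H]1OC(=O)[C@@H]1F` holds a four-membered ring.

The forecaster reasoned that O9 would attack C2 first and that the carbon-carbon bond would close afterwards. It thought the fluorine should make C2 more electrophilic. The forecaster judged the aldehyde an ordinary, fairly unactivated partner. It expected the uncatalysed step to pay for polarization and ring closure, and it expected the fluorine to lower that cost somewhat. The forecaster reasoned that trading two pi bonds for two sigma bonds should release much energy; it expected the small ring to take back a significant share. It expected a clearly downhill reaction.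

Barriers are counted from the separated molecules; unless something else is named they are given in electronic energy, in the gas phase, at ωB97M-V/def2-TZVP//B3LYP-D3(BJ)/def2-SVP. The calculation finds a barrier of 11.6 kcal/mol in electronic energy above the separated molecules at ωB97M-V/def2-TZVP//B3LYP-D3(BJ)/def2-SVP in the gas phase. The blind forecast of 27.0 kcal/mol for the barrier in electronic energy above the separated molecules at ωB97M-V/def2-TZVP//B3LYP-D3(BJ)/def2-SVP in the gas phase was 15.4 kcal/mol too high. For the overall change from the two molecules to `COC[C@@H]1OC(=O)[C@@H]1F`, the computed result is a -46.0 kcal/mol reaction energy in electronic energy between the separate, relaxed molecules of the two sides at ωB97M-V/def2-TZVP//B3LYP-D3(BJ)/def2-SVP in the gas phase. The blind forecast of -21.0 kcal/mol for the reaction energy in electronic energy between the separate, relaxed molecules of the two sides at ωB97M-V/def2-TZVP//B3LYP-D3(BJ)/def2-SVP in the gas phase was 25.0 kcal/mol too high.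

Now the same saddle point in other kinds of energy. The first correction brings a barrier of 13.3 kcal/mol in electronic energy with zero-point energy above the separated molecules at ωB97M-V/def2-TZVP//B3LYP-D3(BJ)/def2-SVP in the gas phase. The enthalpy of activation is the enthalpy difference between the transition state and the starting point, which includes zero-point and thermal energy and the pressure-volume term. That scale gives a barrier of 12.6 kcal/mol in enthalpy above the separated molecules at ωB97M-V/def2-TZVP//B3LYP-D3(BJ)/def2-SVP in the gas phase. The next kind brings a barrier of 25.8 kcal/mol in free energy (harmonic, 1 atm) above the separated molecules at ωB97M-V/def2-TZVP//B3LYP-D3(BJ)/def2-SVP in the gas phase. Treating the low modes after Grimme gives a barrier of 26.2 kcal/mol in free energy (low modes after Grimme, 1 atm) above the separated molecules at ωB97M-V/def2-TZVP//B3LYP-D3(BJ)/def2-SVP in the gas phase. The change of standard state leaves a barrier of 23.9 kcal/mol in free energy (harmonic, 1 M) above the separated molecules at ωB97M-V/def2-TZVP//B3LYP-D3(BJ)/def2-SVP in the gas phase and a barrier of 24.3 kcal/mol in free energy (low modes after Grimme, 1 M) above the separated molecules at ωB97M-V/def2-TZVP//B3LYP-D3(BJ)/def2-SVP in the gas phase.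

Now the question of where the count begins. The calculation also has a barrier of 15.5 kcal/mol in electronic energy above the complex of the two partners at ωB97M-V/def2-TZVP//B3LYP-D3(BJ)/def2-SVP in the gas phase. The same zero gives a barrier of 18.5 kcal/mol in free energy (low modes after Grimme, 1 M) above the complex of the two partners at ωB97M-V/def2-TZVP//B3LYP-D3(BJ)/def2-SVP in the gas phase. Counted from the complex of the two partners the barrier in electronic energy at B3LYP-D3(BJ)/def2-SVP in the gas phase is 5.6 kcal/mol higher than counted from the separated molecules. Keep basis-set superposition in mind: with a double-zeta basis, partners that sit close use each other's basis functions, so the complex and the saddle point both come out a few kcal/mol too low relative to the separated molecules.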